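`CC(=O)c1ccc([SiH2:9][C:3](C)=[O:2])cc1`

Student: When people quote "the barrier" of a step like this silicon shift, which number do they mean?

Tutor: Begin with two bonds, Si9-C3 and Si9-O2, and find them in the reaction as drawn: `CC(=O)c1ccc([SiH2:9][C:3](C)=[O:2])cc1>>CC(=O)c1ccc([SiH2:9][O:2][C:3]C)cc1`. Si9-C3 breaks and Si9-O2 forms, and C3-O2 drops to a single bond. Si9 keeps its two hydrogens and its benzene ring, and the acetyl group on that ring is drawn alike on both sides. C3 keeps its methyl group and ends up bonded to that methyl group and O2 alone. The step drawn here, read from left to right, is a 1,2-shift of silicon from carbon to oxygen in an acylsilane.

Several questions are open now. How high is the saddle point of this shift? Does that height stay put when the kind of energy changes? From which point is it counted? And where does the step lead?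

For a common footing, the level is ωB97M-V/def2-TZVP//B3LYP-D3(BJ)/def2-SVP in the gas phase and the energies are given in electronic energy, unless something else is named; a barrier is counted from the reactant at its lowest located minimum. The step faces a barrier in electronic energy above the reactant at its lowest located minimum at ωB97M-V/def2-TZVP//B3LYP-D3(BJ)/def2-SVP in the gas phase that comes to 27.2 kcal/mol.

Now take the kinds of energy one at a time. With zero-point energy included, the step shows a barrier in electronic energy with zero-point energy above the reactant at its lowest located minimum at ωB97M-V/def2-TZVP//B3LYP-D3(BJ)/def2-SVP in the gas phase that comes to 26.5 kcal/mol. Enthalpy is the next kind, and here the step has a barrier in enthalpy above the reactant at its lowest located minimum at ωB97M-V/def2-TZVP//B3LYP-D3(BJ)/def2-SVP in the gas phase that comes to 26.1 kcal/mol. Seen as a shift, going from electronic energy to enthalpy at B3LYP-D3(BJ)/def2-SVP in the gas phase lowers the barrier, counted from the reactant at its lowest located minimum, by 1.1 kcal/mol. Free energy comes next, and the calculation places the step at a barrier in free energy (harmonic, 1 atm) above the reactant at its lowest located minimum at ωB97M-V/def2-TZVP//B3LYP-D3(BJ)/def2-SVP in the gas phase that comes to 27.1 kcal/mol.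

The vibrations can be treated in another way. The treatment of low modes after Grimme puts each vibration's entropy between that of a harmonic oscillator and that of a free rotor, closer to the rotor the softer the vibration, while zero-point energy and enthalpy stay harmonic. With that treatment the step has a barrier in free energy (low modes after Grimme, 1 atm) above the reactant at its lowest located minimum at ωB97M-V/def2-TZVP//B3LYP-D3(BJ)/def2-SVP in the gas phase that comes to 26.9 kcal/mol.

The standard state is the remaining choice. The harmonic treatment then comes with a barrier in free energy (harmonic, 1 M) above the reactant at its lowest located minimum at ωB97M-V/def2-TZVP//B3LYP-D3(BJ)/def2-SVP in the gas phase that comes to 27.1 kcal/mol. The treatment after Grimme comes with a barrier in free energy (low modes after Grimme, 1 M) above the reactant at its lowest located minimum at ωB97M-V/def2-TZVP//B3LYP-D3(BJ)/def2-SVP in the gas phase that comes to 26.9 kcal/mol.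

Now look at the zero of the count. The minimum at the reactant end of the path is a starting point of its own. Counted that way, the step has a barrier in electronic energy above the minimum at the reactant end of the path at ωB97M-V/def2-TZVP//B3LYP-D3(BJ)/def2-SVP in the gas phase that comes to 26.9 kcal/mol.

Where, then, does the step lead? The step shows a 26.0 kcal/mol reaction energy in electronic energy between the minima at the two ends of the path at ωB97M-V/def2-TZVP//B3LYP-D3(BJ)/def2-SVP in the gas phase. The path carries a 32.2 kcal/mol reaction energy in electronic energy between the minima at the two ends of the path at B3LYP-D3(BJ)/def2-SVP in the gas phase.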